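`O=[N:7][N:1]1[CH2:4][C@H:6]1C1CC1`

Let us start with what the drawing gives us. N1 sits in a three-membered ring with C4 and C6, and it carries the nitroso group through N7. C4 is a methylene end. C6 bears one hydrogen and a cyclopropyl group, and it is a stereocentre. The reaction we want to think through is `O=[N:7][N:1]1[CH2:4][C@H:6]1C1CC1>>O=[N+:7]=[N-:1].C1CC1[CH:6]=[CH2:4]`.

As drawn, from left to right, this step is a cheletropic loss of nitrous oxide from an N-nitrosoaziridine.

Reading across the arrow, we see two bonds break, C4-N1 and C6-N1, so the ring opens and N1 leaves with N7 and the oxygen. C4-C6 rises to a double bond. N1-N7 rises to a double bond as well. The cyclopropyl group stays on C6, untouched as drawn.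

Now we put the open questions on the board. How high is the saddle point of this step? From which structure do we count it? And how does the number move when we keep the geometries and change the method?

We fix our convention before we write any energy: barriers are counted from the reactant at its lowest located minimum; unless something else is named they are given in electronic energy, in the gas phase, at ωB97M-V/def2-TZVP//B3LYP-D3(BJ)/def2-SVP. On that count, the step has a 25.0 kcal/mol barrier in electronic energy above the reactant at its lowest located minimum at ωB97M-V/def2-TZVP//B3LYP-D3(BJ)/def2-SVP in the gas phase.

The path offers a second starting point, the minimum at its reactant end. The same saddle point then has a 23.2 kcal/mol barrier in electronic energy above the minimum at the reactant end of the path at ωB97M-V/def2-TZVP//B3LYP-D3(BJ)/def2-SVP in the gas phase.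

Now we turn to the method, and we write the values side by side. With the saddle point and the minima on both sides kept as optimised at B3LYP-D3(BJ)/def2-SVP, the barrier in electronic energy above the reactant at its lowest located minimum in the gas phase comes to 21.6 kcal/mol at B3LYP-D3(BJ)/def2-SVP, 27.1 kcal/mol at M06-2X/6-31G(d), 26.1 kcal/mol at M06-2X/def2-TZVP, 26.7 kcal/mol at PBE0-D3(BJ)/def2-SVP and 25.0 kcal/mol at ωB97M-V/def2-TZVP.

Three of those entries now get a line each on the board. Set against B3LYP-D3(BJ)/def2-SVP, M06-2X/6-31G(d)//B3LYP-D3(BJ)/def2-SVP raises the barrier, counted from the reactant at its lowest located minimum, by 5.5 kcal/mol, both in electronic energy in the gas phase. Next, set against B3LYP-D3(BJ)/def2-SVP, M06-2X/def2-TZVP//B3LYP-D3(BJ)/def2-SVP raises the barrier, counted from the reactant at its lowest located minimum, by 4.5 kcal/mol, both in electronic energy in the gas phase. And then, set against B3LYP-D3(BJ)/def2-SVP, PBE0-D3(BJ)/def2-SVP//B3LYP-D3(BJ)/def2-SVP raises the barrier, counted from the reactant at its lowest located minimum, by 5.1 kcal/mol, both in electronic energy in the gas phase.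

Where does the step lead? It ends with a -25.9 kcal/mol reaction energy in electronic energy between the minima at the two ends of the path at ωB97M-V/def2-TZVP//B3LYP-D3(BJ)/def2-SVP in the gas phase. The calculation also has a -28.6 kcal/mol reaction energy in electronic energy between the minima at the two ends of the path at B3LYP-D3(BJ)/def2-SVP in the gas phase.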